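In `O=c1o[cH:5][cH:9][cH:4][cH:6]1.O=C/[CH:2]=[CH:3]/C(F)(F)F>>O=C[C@@H:2]1[C@@H:5]2OC(=O)[C@@H:6]([CH:4]=[CH:9]2)[C@H:3]1C(F)(F)F` the bonds that have to be made are C6-C3 and C5-C2. The step drawn here, read from left to right, is a Diels-Alder reaction of a 2-pyrone with an alkene. The left side holds two separate molecules. One is a six-membered ring of five carbons and one oxygen, a cyclic ester: from the ring oxygen the ring runs through C5, C9, C4 and C6 to the carbonyl carbon, so the two ends of the diene unit are C5, bonded to the ring oxygen, and C6, bonded to the carbonyl carbon. Written with localised double bonds, the ring has them at C9-C5 and C6-C4. The other molecule is an open chain of four carbons whose double bond, C3-C2, is trans as drawn, with an aldehyde group on C2 and a trifluoromethyl group on C3. Each of the four atoms that receive a new bond, C2, C3, C5 and C6, carries one hydrogen. The right side holds one molecule. C6-C3 and C5-C2 close a new six-membered ring made of C5, C9, C4, C6, C3 and C2. C5 and C6 are now its bridgeheads: three bridges of two atoms each join them, namely the ring oxygen with the carbonyl carbon, C9 with C4, and C2 with C3. C4-C9 rises to a double bond, and C6-C4, C9-C5 and C3-C2 each drop to a single bond. No connection between two atoms is lost, only these double bonds. In the product C2, C3, C5 and C6 are drawn as four stereocentres. A single level serves throughout, B3LYP-D3(BJ)/def2-SVP in the gas phase, for geometries and harmonic frequencies too; the class is one in which two molecules become one; each reaction energy is the difference between the separate, relaxed molecules of the two sides: what the product side has, less what the reactant side has; 298.15 K, every species an ideal gas at 1 atm. For this step the calculation gives a reaction energy of -25.3 kcal/mol in electronic energy and of -6.9 kcal/mol in free energy: its correction is +18.4 kcal/mol. The entropy term alone comes to +15.3 kcal/mol: the product is one molecule where two moved and turned freely, and that motion is now vibration; the rest of the correction, +3.1 kcal/mol, is zero-point energy and thermal enthalpy. Over all 22,021 computed steps in which two molecules become one, whatever their class, none larger than 28 non-hydrogen atoms, around a median of +18.1 kcal/mol, four in five of the corrections lie from +16.1 kcal/mol to +19.7 kcal/mol; a step of an unknown class can go by this: add 18.1 kcal/mol to its electronic reaction energy, give or take 2.0 kcal/mol. That margin comes from the classes counted, most of them cycloadditions, and does not hold for every class: many steps that join two molecules add only about 15 kcal/mol. In this class by itself 317 steps are counted: a median correction of +18.8 kcal/mol, with four in five from +18.1 kcal/mol to +19.5 kcal/mol; this step's own correction lies inside that range. The finer rule puts the reaction energy in free energy of a further step of the class at its electronic reaction energy plus 18.8 kcal/mol, margin 0.7 kcal/mol, as far as that range reaches from the median; the margins told here describe the correction's spread, not the reaction energy's accuracy. For this step the coarser estimate is -7.2 kcal/mol, the computed value -6.9 kcal/mol: 0.3 kcal/mol away, inside the coarser rule's margin of 2.0 kcal/mol. With the class's median instead, -25.3 kcal/mol plus 18.8 kcal/mol makes -6.5 kcal/mol, 0.4 kcal/mol away from the computed -6.9 kcal/mol, inside the class's margin of 0.7 kcal/mol; here the coarser rule comes nearer.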